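How far along its path does the saddle point of this step lie, and where does that stand among steps of its kind?

Let us start with what the drawing gives you, and take the groups one at a time. In the reactant, `[CH2:3]=[CH:7][C:9](CC)=[N+:4]=[N-:5]`, the carbon C9 carries three groups: an ethyl group, a vinyl group and a diazo group. The vinyl group is made of C7 and C3. C7 bears one hydrogen and is bonded directly to C9, and C3 is a methylene end with two hydrogens. The diazo group is made of N4 and N5. N4 is bonded to C9 and carries the formal plus charge, while N5 stands at the end of the chain, carries the formal minus charge and bears no further group. The ethyl group on C9 is the one carbon group on these five atoms beyond the chain itself, and its own bonds stay as drawn.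

With labels on the reacting atoms, the whole reaction is `CC[C:9]([CH:7]=[CH2:3])=[N+:4]=[N-:5]>>CC[C:9]1=[CH:7][CH2:3][N:5]=[N:4]1`.

The step drawn here, read from left to right, is a 1,5-electrocyclisation of a vinyldiazo compound to a 3H-pyrazole.

Now follow the atoms along the chain, and keep your eye on its two ends, C3 and N5. Between them C3-N5 forms, and this is the one new bond of the step. Next to it, C3-C7 drops to a single bond, C7-C9 rises to a double bond, and C9-N4 drops to a single bond. N4-N5 is drawn as a double bond on both sides of the arrow. Every atom of the reactant stays in the molecule, and the drawing of the product carries neither of the two formal charges.

The product, `CC[C:9]1=[CH:7][CH2:3][N:5]=[N:4]1`, holds a five-membered ring. Walk round it from C9 and you meet N4, N5, C3 and C7, and then you are back at C9. The hydrogen count on each carbon of the chain stays as it was. C9 keeps its ethyl group and now has its double bond to C7, C7 keeps its one hydrogen, and C3 stands as a methylene between C7 and N5.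

Energies are electronic, at B3LYP-D3(BJ)/def2-SVP in the gas phase, counted from the minimum at the reactant end of the path; how far a bond has come means the share made of its change in Wiberg bond order between the path's two ends. 24.0 kcal/mol is the barrier, -9.3 kcal/mol the reaction energy. The saddle point in numbers: C3-N5 2.22 Å (bond order 0.45). The 58 steps of its class, computed alike, have a median of 41% for how far the forming bond has come at the saddle point, and eight of ten lie between 38% and 43%; here it is 38%: this step lies at the lower edge of that span, within a point of its end. Halved at the median of their reaction energies, -2.4 kcal/mol, these steps show a median of 40% at the saddle points of the half with the lower reaction energies and of 42% in the other half: in this class the bonds have come less far at the saddle points of the steps with the lower reaction energies; this step is of the half with the lower reaction energies. Three classes, computed alike and ordered by their median reaction energies, each with that median and, behind it, the median of how far the bonds have come at its saddle points: 410 steps of the kind a 1,3-dipolar cycloaddition of a nitrile sulfide to an alkene: -33.6 kcal/mol, 27%; 195 steps of the kind a rearrangement of an isocyanide to a nitrile: -19.3 kcal/mol, 61%; this step's own class, 58 steps: -2.4 kcal/mol, 41%. A next step of this step's class has 3 points to allow for around the class's median: eight of ten or more of its steps keep within that; less far the lower that next step's reaction energy. For steps of this kind the more reliable ωB97M-V/def2-TZVP puts the reaction energy about 7 kcal/mol lower than B3LYP-D3(BJ)/def2-SVP does, which would make it about -16 kcal/mol for this step. At ωB97M-V/def2-TZVP the median reaction energy for this step's class would be about -9 kcal/mol in place of -2.4 kcal/mol. At ωB97M-V/def2-TZVP the median reaction energy for the 1,3-dipolar cycloaddition of a nitrile sulfide to an alkene would be about -44 kcal/mol in place of -33.6 kcal/mol.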